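Look at the labelled reactant, `CCOC(=O)C[c:6]1[n:2][n:3][n:9](C)[n:8]1`, and ask what its ring carries. You find a methyl group on N9, and on C6 a methylene that links the ring to an ethyl ester group. The ring has five atoms, one carbon and four nitrogens. The other side of the arrow holds two molecules, `CCOC(=O)C[C:6]#[N+:8][N-:9]C` and `[N:2]#[N:3]`. The step drawn here, read from left to right, is a loss of dinitrogen from a 2-substituted tetrazole to a nitrile imine.

Which bonds are gone? C6-N2 breaks, and N9-N3 breaks. These two ring bonds are the only links between the pair N2 and N3 and the rest of the ring, and that pair ends up as the two atoms of dinitrogen. The other product is an open chain. Which bonds are new? You will find no bond between two atoms that were apart in the reactant. What you do find are two bonds of the ring that are drawn differently on the product side: C6-N8 is a triple bond in the open chain, and N3-N2 is the triple bond of dinitrogen. Where are the formal charges? The tetrazole is drawn with none. In the open chain, N8 carries a positive charge and N9, the atom with the methyl group, carries a negative one.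

A single level serves throughout, B3LYP-D3(BJ)/def2-SVP in the gas phase, for geometries and harmonic frequencies too; in this class one molecule becomes two; the two reaction energies told here are taken between the separate, relaxed molecules of the two sides, as the product side's energy less the reactant side's. For this step the calculation gives a reaction energy of 27.3 kcal/mol in electronic energy and of 22.3 kcal/mol with zero-point energy: its correction is -5.0 kcal/mol. The correction is a change in zero-point energy, the energy that every vibration keeps even at absolute zero: where one molecule splits, some of its vibrations turn into translation and rotation of the two parts, which takes from the product side's zero-point energy. Over all 8,144 computed steps in which one molecule becomes two, whatever their class, none larger than 24 non-hydrogen atoms, the median correction is -3.8 kcal/mol, four in five from -5.0 kcal/mol to -2.4 kcal/mol; without a class to go by, the estimate is the electronic reaction energy less 3.8 kcal/mol, give or take 1.4 kcal/mol. Within the class, over 274 counted steps, the correction has its median at -5.2 kcal/mol; -5.4 kcal/mol to -4.8 kcal/mol holds four of five; this step lies inside that range. For a further step of the class: take 5.2 kcal/mol off its electronic reaction energy to obtain the one with zero-point energy; margin 0.4 kcal/mol (how far that range reaches from its median); such a margin covers the correction alone and says nothing of how accurate either reaction energy is. On this step, by the count of molecules alone, 27.3 kcal/mol less 3.8 kcal/mol gives 23.5 kcal/mol, 1.2 kcal/mol from the computed 22.3 kcal/mol: inside the count's margin of 1.4 kcal/mol. The class's rule yields 27.3 kcal/mol less 5.2 kcal/mol, that is 22.1 kcal/mol, and leaves 0.2 kcal/mol to the computed 22.3 kcal/mol: inside the class's margin of 0.4 kcal/mol; of the two the class's rule lands nearer.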